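How much energy does it take to pull this four-membered ring open? The step as drawn is `CO[C:2]1=[N:5][C@H:4](C[Si](C)(C)C)[CH2:9]1>>CO[C:2](/[N:5]=[CH:4]\C[Si](C)(C)C)=[CH2:9]`. As drawn, from left to right, this step is a four-electron ring opening of a 1-azetine.

Start with the ring atoms. C2 carries the methoxy group and is double-bonded to N5. N5 is joined to C4, a stereocentre that bears one hydrogen and a methylene with the trimethylsilyl group on it. C9 is the ring methylene, and it closes the ring by linking C4 back to C2. On the right-hand side that ring is gone, and the product is an open chain with a terminal methylene at C9. One bond has to break, C9-C4. C9-C2 rises to a double bond, N5-C4 rises to a double bond, and C2-N5 drops to a single bond. The methoxy group stays on C2, and the side chain with the silicon stays on C4.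

For tracking these changes, the bond orders are of Wiberg's kind, in the IAO basis and the charges are IAO charges, at B3LYP-D3(BJ)/def2-SVP. That leaves three things to ask. How far has C9-C4 stretched at the top of the path? Have the other three bonds moved with it? And as the ring bond goes, which of its two carbons picks up electrons?

The optimised structures have C9-C4 measuring 1.57 Å at the reactant end of the path and C9-C4 measuring 2.24 Å at the transition state. The saddle point has C9-C4 with a bond order of 0.50. Around the rest of the ring, the same structure shows C9-C2 with a bond order of 1.29, N5-C4 with a bond order of 1.32 and C2-N5 with a bond order of 1.44. C9-C4 has made 51% of its change in bond order. This is a central transition state, and the path runs in one stage.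

Now the two carbons of the breaking bond. The methylene end shows a charge of -0.30 e on C9 at the reactant end of the path against a charge of -0.42 e on C9 at the transition state. The other end shows a charge of 0.04 e on C4 at the reactant end of the path against a charge of 0.10 e on C4 at the transition state.

That brings us to the price of opening the ring. Unless something else is named, an energy here is an electronic energy at ωB97M-V/def2-TZVP on geometries from B3LYP-D3(BJ)/def2-SVP in the gas phase, and a barrier is counted from the minimum at the reactant end of the path. On the geometries optimised at B3LYP-D3(BJ)/def2-SVP, the saddle point's and those of the minima on both sides, the barrier in electronic energy above the minimum at the reactant end of the path in the gas phase comes to 39.5 kcal/mol at B3LYP-D3(BJ)/def2-SVP, 37.8 kcal/mol at B3LYP-D3(BJ)/def2-TZVP, 46.0 kcal/mol at ωB97X-D/def2-SVP, 44.4 kcal/mol at ωB97X-D/def2-TZVP and 43.8 kcal/mol at ωB97M-V/def2-TZVP.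

Does a surrounding medium move that figure? Going from the gas phase to the SMD (solvation model based on density) continuum model of acetonitrile at B3LYP-D3(BJ)/def2-SVP, in electronic energy, moves the barrier, counted from the reactant at its lowest located minimum, by 0.2 kcal/mol, which counts as about the same.

Where does the open chain end up relative to the ring? The step closes with a reaction energy in electronic energy between the minima at the two ends of the path at ωB97M-V/def2-TZVP//B3LYP-D3(BJ)/def2-SVP in the gas phase that comes to 7.5 kcal/mol.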